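The step to read is this: `Cc1nn(-c2cccc(Cl)c2)c2c1[C:3](=[O:7])CC(C)(C)C2.[IrH+:6]<-1<-2<-3<-4<-5([N:1](CC[NH2:4]5)S(c5ccc(C)cc5)(=O)=O)<-[c]5([c]4([c]1(C)[c-]2([c]35C)C)C)C>>Cc1nn(-c2cccc(Cl)c2)c2c1[C@H:3]([OH:7])CC(C)(C)C2.[Ir+:6]<-1<-2<-3<-45([N:1](CC[NH:4]5)S(=O)(=O)c5ccc(cc5)C)<-[c]5(C)[c]4([c]3([c]1(C)[c-]52C)C)C`, a fused pyrazole ketone and an iridium hydride complex. The source of both energies and geometries is OrbMol v2, a neural network potential. Begin at the chlorophenyl ring, at the far end of the ketone. Its ring carbon is bonded to a pyrazole nitrogen, and the path runs through the neighbouring nitrogen to the carbon with the methyl group. The next carbon belongs to both the pyrazole ring and the fused cyclohexanone ring, and it is bonded to the carbonyl carbon C3, which carries O7. Beyond C3 the ring continues through a methylene, a carbon with paired methyl groups, and another methylene. The second partner opens at the tolyl ring, whose sulfonyl group sits on N1. An ethylene bridge then leads to N4, which holds H4, and on to Ir6, which holds H6. In kind, the step is a transfer of two hydrogens, one from iridium and one from nitrogen, to a carbonyl group. As drawn, C3-H6 and O7-H4 form while Ir6-H6 and N4-H4 break. The end of the drawing shows an alcohol at C3 and an iridium complex with N4 stripped of one of its hydrogens. Arrows mark ligand atoms that lend electrons to the metal, and arrows from neighbouring carbons stand together for one side-on hold. The ligands on Ir6 at the start include pentamethylcyclopentadienyl and a tosylated ethylenediamine. The charges drawn on the metal and on its ring cancel, and the complex is neutral. The two molecules lie together as a single complex at the start and at the end.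

The drawing leaves questions open. What arrangement do the partners take around C3? The aromatic ring on C3 points away from the ring ligand of Ir6, and the opposite arrangement was not computed. How far has each hydrogen travelled at the transition state? The hydride still bridges metal and carbon at the saddle point, nearer to carbon, while the proton is on the move.

Now take the shape, starting with the hydrogens in flight. Ir6-H6 goes from 1.59 Å before the step to 1.90 Å in the transition state, and before the step N4-H4 is 1.02 Å, at the saddle point 1.18 Å. At the transition state C3-H6 is 1.26 Å, after the step 1.10 Å, and O7-H4 is 0.98 Å after the step. The saddle-point length of O7-H4 is left out, as the method fixes it less well. The heavy atoms come next. O7-C3 comes to 1.33 Å at the saddle, against 1.22 Å before the step and 1.41 Å after the step. Ir6-N4 runs from 2.17 Å through 2.09 Å at the transition state to 1.99 Å, and Ir6-N1 moves from 2.12 Å through 2.08 Å in the transition structure to 2.01 Å. Two angles complete the picture. The angle Ir6-H6-C3 is 152° in the transition structure, and the angle N4-H4-O7 is 165° in the transition state.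

The energies come last. OrbMol v2 approximates ωB97M-V/def2-TZVPD, and a small network taught at this level on similar steps corrected its electronic energies. Electronic energies hold no zero-point energy, while a hydrogen moves in this step. The zero is the starting form, with gas-phase electronic energy. The path climbs to a saddle point 33.1 kcal/mol above the start. Only one starting conformer and arrangement of the partners was followed. Counted from the start, the final form is 17.8 kcal/mol higher. The energy account closes with 15.3 kcal/mol for the reverse step. Just this one step of the cycle was computed.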